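First thought on seeing the two structures: the chlorine-bearing double bond should be very poor in electrons. The step, atoms labelled, for my own later use: `O=C1C=CC(=O)[CH:9]=[C:2]1Cl.C[C:8](=[O:1])[O:3][OH:4]>>O=C1C=CC(=O)[C@@H:9]2[C@@:2]1(Cl)[O:4]2.C[C:8]([OH:1])=[O:3]`. The step drawn here, read from left to right, is an epoxidation of an alkene by a peracid (the Prilezhaev reaction). Partner A is `O=C1C=CC(=O)[C:2](Cl)=[CH:9]1`, which bears C2 and C9, and partner B is `C[C:8](=[O:1])[O:3][OH:4]`, which bears O1, O3, O4, H4 and C8.

Reading the drawing slowly. Partner A is a six-membered ring carrying two carbonyl groups, with chlorine on C2 and hydrogen on C9. C2 and C9 share a ring double bond, and each is bonded to a ring carbonyl carbon. Partner B has a methyl group and the carbonyl oxygen O1 on C8, then O3 on C8, O4 on O3 and H4 on O4. What has to change can be read straight off: C2-O4 and C9-O4 form, H4-O1 forms, O4-H4 and O4-O3 break. In the drawing, C2-C9 drops to a single bond, C8-O1 drops to a single bond and O3-C8 rises to a double bond. O4 ends up bonded to both ring carbons, and H4 ends up on O1.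

Now the forecaster's reasoning, kept short. The forecaster reasoned that C2 and C9 each stood next to a ring carbonyl and that chlorine on C2 pulled density away further. The forecaster argued that the peracid oxygen was electrophilic in character, and it expected the missing density to push the barrier up. C9 should be the more open and less depleted carbon, so O4 should stand closer to C9 than to C2. The forecaster judged that the poor alkene would shift the transition state toward product, and that partly formed carbon-oxygen bonds and a proton still in transit would make it central.

On to the calculation. The optimised saddle point has a single imaginary frequency of 539i cm-1. How far has O4 come toward the ring carbons at the top of the path? On the hydrogen-bearing carbon the structure has a C9-O4 distance of 1.83 Å at the transition state. The forecast of 2.00 Å for C9-O4 is 0.17 Å longer than the calculated value. On the chlorine-bearing carbon the structure has a C2-O4 distance of 2.22 Å. The forecast of 2.20 Å for C2-O4 is 0.02 Å shorter than the calculated value and counts as a hit. For comparison, the finished ring has a C9-O4 distance of 1.44 Å at the product end of the path and a C2-O4 distance of 1.41 Å.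

What is the peroxide link doing meanwhile? The starting molecule has an O4-O3 distance of 1.43 Å at the reactant end of the path, and the saddle point has an O4-O3 distance of 1.86 Å at the transition state. And where is H4 at that moment? The starting molecule has an O4-H4 distance of 0.99 Å at the reactant end of the path. At the saddle point H4 stands between two oxygens, with an O4-H4 distance of 1.04 Å at the transition state and an H4-O1 distance of 1.52 Å. The acid that leaves has an H4-O1 distance of 0.98 Å at the product end of the path.

Distances are one measure of progress, and I want a second one in these notes. For what comes next, by bond order is meant the Wiberg bond order in the IAO basis, by charge the IAO charge, at B3LYP-D3(BJ)/def2-SVP. Around O4 the saddle point carries a C9-O4 bond order of 0.46 at the transition state and a C2-O4 bond order of 0.22. The two contacts of H4 carry an O4-H4 bond order of 0.65 and an H4-O1 bond order of 0.20. In the rest of the reacting frame there are an O4-O3 bond order of 0.48 and a C2-C9 bond order of 1.35. Around C8 the two links to oxygen carry an O3-C8 bond order of 1.32 and a C8-O1 bond order of 1.57.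

Put as progress along each bond's own change: C9-O4 has covered 51% of the way to its product bond order, and O4-O3 has covered 51% of the way to its product bond order. Next, C2-O4 has covered 24% of the way to its product bond order. For the proton, H4-O1 has covered 18% of the way to its product bond order, and O4-H4 has covered 17% of the way to its product bond order. On average the several forming and breaking bonds stand at 32% of their change in bond order. The blind forecast that the transition state would be central does not hold: the transition state is early.

Now the sequence along the path. On the two ring carbons, along the path C9-O4 changes before C2-O4. For the proton, along the path H4-O1 and O4-H4 change together. Between the peroxide link and the proton, along the path O4-O3 changes before H4-O1. The path has a single stage. How does the motion at the saddle point divide among the bonds? C9-O4 makes up 48% of the stretching of the several forming and breaking bonds in the imaginary mode, and O4-O3 makes up 29% of the stretching of the several forming and breaking bonds in the imaginary mode. The proton's share is worth writing down too: H4-O1 makes up 4% of the stretching of the several forming and breaking bonds in the imaginary mode.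

The frontier orbitals of the separate partners go in here as well. The gap from the HOMO of partner B to the LUMO of partner A at B3LYP-D3(BJ)/def2-SVP, 3.9 eV, is smaller than the gap from the HOMO of partner A to the LUMO of partner B at B3LYP-D3(BJ)/def2-SVP, 7.3 eV.

Energies come at the end of these notes. Unless something else is named, an energy here is an electronic energy at ωB97M-V/def2-TZVP on geometries from B3LYP-D3(BJ)/def2-SVP in the gas phase, and a barrier is counted from the separated molecules. From one side of the equation to the other, the calculation gives a -43.5 kcal/mol reaction energy in electronic energy between the separate, relaxed molecules of the two sides at ωB97M-V/def2-TZVP//B3LYP-D3(BJ)/def2-SVP in the gas phase. Now the climb itself, method by method. On the geometries optimised at B3LYP-D3(BJ)/def2-SVP, the saddle point's and those of the minima on both sides, the barrier in electronic energy above the separated molecules in the gas phase comes to 17.5 kcal/mol at B3LYP-D3(BJ)/def2-SVP, 22.1 kcal/mol at B3LYP/6-31G(d), 20.8 kcal/mol at PBE0-D3(BJ)/def2-SVP, 28.6 kcal/mol at ωB97X-D/def2-SVP and 31.4 kcal/mol at ωB97M-V/def2-TZVP. The blind forecast of 27.0 kcal/mol for the barrier in electronic energy above the separated molecules at ωB97M-V/def2-TZVP//B3LYP-D3(BJ)/def2-SVP in the gas phase lies 4.4 kcal/mol under the calculated value.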